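Which end of this azide bonds to which carbon of this alkyne, and how high is the barrier for each pairing?

Let us start with the drawing. Look at the azide `COC(=O)[N:4]=[N+:9]=[N-:5]`. Its three nitrogens form a chain: N4 carries the ester group, N9 in the middle has a formal positive charge, and N5 at the far end has a formal negative charge and no substituent. Now look at the alkyne `CCCC[C:8]#[CH:3]`. C8 carries the butyl chain, while C3 carries a hydrogen.

Two bonds form on each path, and the two ends of the azide can meet the two alkyne carbons in two ways. One pairing is the substituted carbon at substituted nitrogen path, `COC(=O)[N:4]=[N+:9]=[N-:5].CCCC[C:8]#[CH:3]>>CCCC[c:8]1[n:4](C(=O)OC)[n:9][n:5][cH:3]1`. Here N4-C8 forms and N5-C3 forms, and the product `CCCCc1cnnn1C(=O)OC` has the butyl-bearing carbon right beside the ester-bearing nitrogen. The other pairing is the substituted carbon at terminal nitrogen path, `COC(=O)[N:4]=[N+:9]=[N-:5].CCCC[C:8]#[CH:3]>>CCCC[c:8]1[n:5][n:9][n:4](C(=O)OC)[cH:3]1`. Here N4-C3 forms and N5-C8 forms, and in the product `CCCCc1cn(C(=O)OC)nn1` the ester-bearing nitrogen has the hydrogen-bearing carbon as its neighbour. Either way the new ring has five atoms, three nitrogens and two carbons.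

What would one expect before any calculation? The forecaster reasoned that the ester group would drain electron density from the azide. It mistakenly expected the largest lobe of the azide's empty orbital to sit on N4, though in an azide that orbital is larger on the terminal nitrogen, here N5. It expected the butyl chain to push density toward C3 in the alkyne's occupied orbital. On that mistaken picture of the azide, N4 with C3 would be the best orbital match. The forecaster thought that the other pairing would bring the butyl chain and the carbonyl group into close contact on adjacent atoms. The forecaster expected that the substituted carbon at terminal nitrogen path would have the lower barrier.

The setting, unless another is named: electronic energy, ωB97M-V/def2-TZVP//B3LYP-D3(BJ)/def2-SVP, the gas phase, with a barrier measured from the separated molecules. Now the two barriers. The blind forecast that the substituted carbon at terminal nitrogen path would have the lower barrier does not hold: the barrier in electronic energy above the separated molecules at ωB97M-V/def2-TZVP//B3LYP-D3(BJ)/def2-SVP in the gas phase on the substituted carbon at terminal nitrogen path, 20.8 kcal/mol, and that on the substituted carbon at substituted nitrogen path, 20.2 kcal/mol, are about the same. Set side by side, the barrier in electronic energy above the separated molecules at ωB97M-V/def2-TZVP//B3LYP-D3(BJ)/def2-SVP in the gas phase of the substituted carbon at substituted nitrogen path and that of the substituted carbon at terminal nitrogen path lie 0.6 kcal/mol apart, which counts as about the same. The substituted carbon at substituted nitrogen path and the substituted carbon at terminal nitrogen path lie too close to name a winner.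

How far have the bonds come at each saddle point? Bond orders are Wiberg bond orders in the IAO basis, at B3LYP-D3(BJ)/def2-SVP. In the transition state of the substituted carbon at substituted nitrogen path, the reacting atoms form a ring of five atoms. There, N4-C8 stands at 19% of its change in bond order at the transition state of the substituted carbon at substituted nitrogen path, and N5-C3 stands at 25% of its change in bond order. Turning to the other pairing, N4-C3 stands at 22% of its change in bond order at the transition state of the substituted carbon at terminal nitrogen path, and N5-C8 stands at 24% of its change in bond order. At the transition state of the substituted carbon at terminal nitrogen path, N5-C8 and N4-C3 are about equally far along.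

Now put the two paths next to each other. The mean share of their change in bond order that the two forming bonds have made at the transition state of the substituted carbon at terminal nitrogen path, 23%, and that at the transition state of the substituted carbon at substituted nitrogen path, 22%, are about the same. The transition state is early in both paths.

How evenly do the forming bonds move on each path? The synchronicity at the transition state of the substituted carbon at terminal nitrogen path, 0.96, is larger than that at the transition state of the substituted carbon at substituted nitrogen path, 0.87.

That leaves the two products. The reaction energy in electronic energy between the separate, relaxed molecules of the two sides at ωB97M-V/def2-TZVP//B3LYP-D3(BJ)/def2-SVP in the gas phase on the substituted carbon at terminal nitrogen path, -67.3 kcal/mol, and that on the substituted carbon at substituted nitrogen path, -66.7 kcal/mol, are about the same.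

Finally, the barrier in electronic energy above the separated molecules at B3LYP-D3(BJ)/def2-SVP in the gas phase on the substituted carbon at terminal nitrogen path, 14.1 kcal/mol, and that on the substituted carbon at substituted nitrogen path, 13.4 kcal/mol, are about the same.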